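Student: Which bonds change in each of these two ring compounds, and what does the calculation give for each of them?

Tutor: Look at the drawings before anything else. The first reaction is `C[c:5]1[c:2](N)[c:8](C)[nH][c:9]1O>>C[C:5]1=[C:2](N)[C@@:8]2(C)N[C@@:9]12O`, and the second reaction is `Cc1c[cH:3][nH:1]c1>>CC1=C[NH2+:1][C-:3]=C1`. Both start from a five-membered ring of four carbons and one nitrogen that carries a hydrogen, a pyrrole ring.

Take the first reaction. What goes in is `C[c:5]1[c:2](N)[c:8](C)[nH][c:9]1O`, a pyrrole in which every ring carbon bears a group. C8 and C9 are the two carbons next to the ring nitrogen: C8 carries a methyl group and C9 a hydroxyl group. C2 and C5 are the two carbons away from the nitrogen: C2 carries an amino group and C5 the second methyl group. Counted off the drawing, the molecule has ten bonds to hydrogen: six in the two methyl groups, two in the amino group, one on the ring nitrogen and one in the hydroxyl group. None of these ten is touched. What changes is the carbon skeleton. C9-C8 forms, a bond between the two carbon neighbours of the nitrogen. C9-C5 drops to a single bond, C2-C8 drops to a single bond, and C2-C5 rises to a double bond. What comes out is `C[C:5]1=[C:2](N)[C@@:8]2(C)N[C@@:9]12O`. It holds two rings that share one edge: a three-membered ring with the nitrogen in it and a four-membered ring of carbons alone. The shared edge is C9-C8, the new bond. The nitrogen closes one ring with C8 and C9; C2 and C5 close the other with the same two carbons. C8 and C9 now have four single bonds each and are drawn as stereocentres, C8 still with its methyl group and C9 still with its hydroxyl group.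

All barriers here stand at ωB97M-V/def2-TZVP on geometries from B3LYP-D3(BJ)/def2-SVP in the gas phase; each barrier is counted from the minimum at the reactant end of the path. A frequency calculation at B3LYP-D3(BJ)/def2-SVP gives the zero-point and thermal terms; the temperature is 298.15 K. From electronic energy to free energy, the first reaction's barrier in kcal/mol reads 82.6 (electronic energy), 80.9 (zero-point energy added), 80.3 (enthalpy), 81.4 (free energy, harmonic, 1 atm), 81.6 (free energy, low modes after Grimme, 1 M).

Now the second reaction. What goes in is `Cc1c[cH:3][nH:1]c1`, a pyrrole with a single methyl group, placed on one of the two ring carbons away from the nitrogen. N1 is the ring nitrogen, with its own hydrogen. C3 is one of its two carbon neighbours and carries H3; between C3 and the methyl-bearing carbon stands another ring carbon with a hydrogen. Seven bonds to hydrogen can be counted: three in the methyl group, three on ring carbons and one on the nitrogen. Here one of the seven is in play. C3-H3 breaks and N1-H3 forms: the hydrogen moves from the carbon to the nitrogen next door. At the saddle point the reacting atoms N1, C3 and H3 form a ring of three atoms. What comes out is `CC1=C[NH2+:1][C-:3]=C1`. The five-membered ring is still there, and the methyl group is where it was. N1 now bears two hydrogens and is drawn with a positive formal charge. C3 has no hydrogen left, has two neighbours in the ring, and is drawn with a negative formal charge. The molecule as a whole carries no net charge.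

For the second reaction, in kcal/mol: 87.6 in electronic energy, 83.9 with zero-point energy, 83.9 as an enthalpy, 83.9 as a free energy (harmonic, 1 atm), 83.9 as a free energy (low modes after Grimme, 1 M). Moving the standard state from 1 atm to 1 M leaves both free-energy barriers as they are: in each reaction one species goes in and one saddle point comes out. What is left of the last step once the standard state is set aside, +0.2 in the first reaction and 0.0 kcal/mol in the second, is the low modes' treatment after Grimme.

Set side by side, in the second reaction a hydrogen is among the atoms whose bonds form or break, in the first reaction none is; both start from one molecule and end as one. The drawings show where else the two part. One reactant has four groups on its ring, among them an amino and a hydroxyl group; the other has one methyl group. In one a bond between two carbons is made and a second ring appears; in the other the count of rings is unchanged and an atom changes its place. One product is drawn without formal charges and with two new stereocentres, the other with a pair of opposite charges on neighbouring atoms. They are alike in the parent ring, in the nitrogen that keeps its place in it, and in having reacting atoms right next to that nitrogen.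

For the closure that builds the two fused rings, -1.7 kcal/mol is the first reaction's zero-point step; the 5,257 reactions from one molecule with no hydrogen among the atoms whose bonds form or break have a median of -1.9, with the first tenth at -3.3 and the last at -0.8 kcal/mol: it lies between the two tenths. The methylpyrrole passes H3 from carbon C3 to nitrogen N1, and among the 624 reactions from one molecule, where a hydrogen goes from carbon to nitrogen, the zero-point step has a median of -3.9 and its first and last tenth at -4.9 and -3.1 kcal/mol: the second reaction's, -3.7 kcal/mol, lies between these two tenths. With both molecules in view, adding zero-point energy moves the second reaction's barrier by -3.7 and the first reaction's by -1.7 kcal/mol: the second reaction's step is the lower by 2.0 kcal/mol. Bonds to hydrogen were counted off the two reactants above, and the first reaction has ten modes above 2,500 cm-1 in the reactant and ten at the saddle point; the second has seven and six; in both the first count equals the number of bonds to hydrogen atoms. For the ring closure and the hydrogen shift in turn, the modes above 2,500 cm-1 move the first reaction's barrier by -0.5 and the second's by -4.8 kcal/mol: the second reaction's part is the lower by 4.3 kcal/mol; all other modes together move the first's by -1.2 and the second's by +1.1 kcal/mol. Pairs built like ours, a hydrogen shift beside a change of the skeleton, have been counted too: as in 79 of 100 pairs of this kind, the reaction with a hydrogen among the atoms whose bonds form or break has the lower zero-point step. The modes above 2,500 cm-1 are the stretches of the bonds to hydrogen; in the second reaction the one such bond that breaks has no stretch of that kind at the saddle point: it has become the motion over the barrier, which carries no zero-point energy: so the second reaction's barrier with zero-point energy falls. Last, for the closure and the shift laid next to each other, in electronic energy the second reaction's barrier is the higher by 5.0 kcal/mol, in free energy (low modes after Grimme, 1 M) by 2.3 kcal/mol: the gap has shrunk by 2.7 kcal/mol.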